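`[cH:4]1[cH:7][cH:11][n:10][n:6][cH:2]1.COB(OC)/[CH:1]=[CH:5]/C>>COB(OC)[C@H:1]1[C@H:2]2[CH:4]=[CH:7][C@H:11]([N:10]=[N:6]2)[C@@H:5]1C`

`[cH:4]1[cH:7][cH:11][n:10][n:6][cH:2]1.C/[CH:5]=[CH:1]/C>>C[C@H:5]1[C@@H:11]2[CH:7]=[CH:4][C@@H:2]([N:6]=[N:10]2)[C@@H:1]1C`

One class holds both reactions shown: taken from left to right as drawn, either one is a Diels-Alder reaction of an azine with an alkene or allene.

The dimethoxyboryl member and the methyl member share one left-hand molecule, the six-membered ring of C2, C4, C7, C11, N10 and N6 with its two neighbouring nitrogens, and each pairs it with an alkene whose double bond C5-C1 carries a methyl group on C5. On the right-hand side of each stands a single bicyclic molecule, in which three two-atom bridges join C2 and C11: C4-C7, N10-N6 and C5-C1. Two new bonds stand there, C11-C5 and C2-C1. C5-C1 drops to a single bond. In the former ring, C11-N10, N6-C2, C7-C11 and C4-C2 each drop to a single bond, while C4-C7 and N10-N6 each rise to a double bond.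

The one changed group is the substituent on C1: the dimethoxyboryl group, bound through its boron atom, in the dimethoxyboryl member, and a methyl group in the methyl member. On each side it sits directly on C1, an atom whose bonds change: on the left at one end of the alkene double bond, on the right on a ring carbon bonded to C2 and C5.

Lower means more negative or less positive, and a lower member is named only where the two differ by more than 1.0 kcal/mol; the four reaction energies are computed at B3LYP-D3(BJ)/def2-SVP for the gas phase; for both members the reaction energy is taken between the separate, relaxed molecules of the two sides, right-hand side less left-hand side; structures are not part of the comparison: reactants and products are those of B3LYP-D3(BJ)/def2-SVP, and so are the harmonic frequencies; each free energy is that of ideal gases at 1 atm and 298.15 K; a product that is one molecule has less free motion than the two reactants had, and only the free energy counts that loss of entropy.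

In electronic energy, -5.1 kcal/mol is computed as the reaction energy of the dimethoxyboryl member, -7.6 kcal/mol as that of the methyl member: a difference of 2.5 kcal/mol, and the methyl member lies lower.

Taken in free energy, the reaction energy is 12.5 kcal/mol in the dimethoxyboryl member's case and 9.9 kcal/mol in the methyl member's; the difference comes to 2.6 kcal/mol, and the lower value belongs to the methyl member.

Run the methyl member's reaction forwards and the dimethoxyboryl member's backwards, on paper: the energy of that exchange is the methyl member's reaction energy less the dimethoxyboryl member's.

As the kind of energy changes, the dimethoxyboryl member's reaction energy shifts by +17.6 kcal/mol, the methyl member's by +17.5 kcal/mol; the difference was -2.5 kcal/mol and becomes -2.6 kcal/mol: a change of 0.1 kcal/mol.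

For this class the count runs over 319 pairs, which draw on 277 reactions: the median shift of a reaction energy is 18.9 kcal/mol in size, the median change of a difference 0.6 kcal/mol; eight in ten differences change by 1.1 kcal/mol or less; 233 pairs can be ranked in electronic energy, and in free energy the ranking is unchanged in 213, reversed in none and lost, as too close, in 20; the pairs counted for the class include this pair.

For one more pair from the class, the difference in electronic energy is kept as the estimate in free energy, with 1.1 kcal/mol either way covering eight cases out of ten; of the 233 ranked pairs the ranking survives in 213; single reaction energies are shifted at least twice as much, 18.9 kcal/mol against 0.6 kcal/mol in the median; agreement between the two settings is counted; the accuracy of the harmonic treatment is a separate matter.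

This pair's own difference changes by 0.1 kcal/mol between the two settings, within the rule's 1.1 kcal/mol; the methyl member stays the lower member, in electronic energy and in free energy.

How often such an estimate holds was counted on some computed cases of the class; for further cases it may hold less often.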